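A: Here are the structures: `COC[CH2:2][CH2:4][N+:9](C)(C)[CH2-:3]>>C[N:9](C)[CH3:3].COC[CH:2]=[CH2:4]`. The forecaster thought of C3 as the base that would take H2 from C2. It reasoned that C4-N9 would break in the same motion.

B: Which atoms carry what, as drawn?

A: C3 bears the formal negative charge and is joined to the positive N9. H2 sits on C2, and C4 links C2 to N9. H2-C3 must form, while H2-C2 and C4-N9 must break. As drawn, from left to right, this step is an alpha',beta elimination of a free ammonium ylide over five centres, the ylide carbon taking the beta hydrogen, giving an alkene and a tertiary amine.

B: What did the forecaster make of the height?

A: The forecaster reasoned that the ylide carbon was a very strong base. It reasoned, mistakenly, that the proton transfer would be strongly favourable in its own right, when that transfer alone would trade the ylide for a less stabilised carbanion at C2. On the forecaster's view, the main cost should be organising the geometry and stretching C4-N9 with H2 in flight. A moderate barrier was what it expected.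

B: And the place of the transition state on the path?

A: The forecaster argued that a high-energy zwitterion going to two neutral molecules would make the step exothermic. That should push the transition state toward the reactant side. The need to loosen C4-N9 at the same moment should keep it from being very early. The forecaster concluded that the transition state would be central. H2 should sit a bit closer to C2 than to C3.

B: Now the calculation. On what footing do the energies stand?

A: Energies are given in electronic energy at ωB97M-V/def2-TZVP//B3LYP-D3(BJ)/def2-SVP in the gas phase, unless something else is named, and a barrier is counted from the reactant at its lowest located minimum.

B: How high is the climb?

A: The calculation gives a barrier in electronic energy above the reactant at its lowest located minimum at ωB97M-V/def2-TZVP//B3LYP-D3(BJ)/def2-SVP in the gas phase that comes to 14.0 kcal/mol. The blind forecast of 23.0 kcal/mol for the barrier in electronic energy above the reactant at its lowest located minimum at ωB97M-V/def2-TZVP//B3LYP-D3(BJ)/def2-SVP in the gas phase was 9.0 kcal/mol too high. For the whole step it has a -35.0 kcal/mol reaction energy in electronic energy between the separate, relaxed molecules of the two sides at ωB97M-V/def2-TZVP//B3LYP-D3(BJ)/def2-SVP in the gas phase.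

B: On to the geometry, beginning with the new bond to H2.

A: The optimised structure has H2-C3 measuring 2.20 Å at the transition state. The forecast of 1.47 Å for H2-C3 was 0.73 Å too short.

B: And the bond that H2 has to leave?

A: Along the path we meet H2-C2 measuring 1.10 Å at the reactant end of the path and H2-C2 measuring 1.12 Å at the transition state. The forecast of 1.34 Å for H2-C2 was 0.22 Å too long.

B: The bond to the leaving amine?

A: There the path shows C4-N9 measuring 1.54 Å at the reactant end of the path and C4-N9 measuring 1.86 Å at the transition state. Before we go on, the bond orders are of Wiberg's kind, in the IAO basis and the charges are IAO charges, at B3LYP-D3(BJ)/def2-SVP.

B: What does the electron count say at the saddle point?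

A: The structure has a bond order of 0.08 for H2-C3 at the transition state, a bond order of 0.86 for H2-C2 and a bond order of 0.59 for C4-N9. In the coming alkene there is a bond order of 1.08 for C2-C4.

B: Where does the charge sit?

A: The base carbon goes with -0.68 e on C3 at the reactant end of the path and -0.55 e on C3 at the transition state. At the other end of the leaving group we find -0.15 e on C4 at the reactant end of the path and -0.26 e on C4 at the transition state.

B: In what sequence do the bonds move?

A: The path has a single stage. Within it, along the path C4-N9 changes before H2-C2, and along the path H2-C2 and H2-C3 change together.

B: How far has each bond come at the saddle point?

A: On the forming side, H2-C3 has covered 6% of the way to its product bond order at the transition state. On the breaking side, H2-C2 has covered 6% of the way to its product bond order, and C4-N9 has covered 35% of the way to its product bond order. The three forming and breaking bonds have made 16% of their change in bond order on average. The blind forecast that the transition state would be central does not hold: the transition state is early.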